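`[CH:6]#[N+:4][CH2-:7].COCC[C:2]#[CH:8]>>COCC[C:2]1=[CH:8][CH2:7][N:4]=[CH:6]1`

`c1ccc([C:6]#[N+:4][CH2-:7])cc1.COCC[C:2]#[CH:8]>>COCC[C:2]1=[CH:8][CH2:7][N:4]=[C:6]1c1ccccc1`

Each of the two reactions drawn here, read from left to right, is a 1,3-dipolar cycloaddition of a nitrile ylide to an alkyne.

The single change between the two structures is the group on C6: a hydrogen atom in the hydrogen member, a phenyl ring in the phenyl member. Each ylide is a chain of three heavy atoms. C6 is triple-bonded to N4, which carries a positive formal charge, and N4 is singly bonded to C7, a methylene carbon with a negative formal charge. Both members share the same partner, a terminal alkyne in which C8 bears a hydrogen atom and C2 bears a two-carbon chain ending in a methoxy group.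

Two bonds form in each member: C6-C2 and C7-C8. Each joins one end of the ylide to one carbon of the alkyne, and no bond is drawn as breaking. C2-C8 is drawn triple in the alkyne and double in the product. The link between C6 and N4 is likewise drawn triple in the ylide and double in the product. The varied group stands directly on a reacting atom: C6 is one end of the new C6-C2 bond.

Each product holds a five-membered ring with one nitrogen atom and two double bonds. Around that ring, C2 is joined to C8, C8 to C7, C7 to N4, N4 to C6, and C6 back to C2. C7 is now a ring methylene, and the methoxy-bearing chain remains on C2.

One set of geometries, from B3LYP-D3(BJ)/def2-SVP, serves both levels; two barriers that lie 1.0 kcal/mol or less apart count as too close to call; the barriers are given in electronic energy, in the gas phase; for either member a barrier is the height above the separated molecules. At M06-2X/def2-TZVP one finds a barrier of 11.7 kcal/mol for the hydrogen member and of 8.7 kcal/mol for the phenyl member, a gap of 3.0 kcal/mol with the phenyl member as the lower. The hydrogen member's barrier stands at 11.4 kcal/mol and the phenyl member's at 8.6 kcal/mol at ωB97M-V/def2-TZVP, a gap of 2.8 kcal/mol with the phenyl member as the lower. The hydrogen member's barrier moves by -0.3 kcal/mol from M06-2X/def2-TZVP to ωB97M-V/def2-TZVP, the phenyl member's by -0.1 kcal/mol; the phenyl member's barrier less the hydrogen member's makes a gap of -3.0 kcal/mol before the change and of -2.8 kcal/mol after, a move of 0.2 kcal/mol. For the 173 pairs counted in this class, which 185 reactions make up, the same change of level moves a barrier by 0.4 kcal/mol in the median and a pair's gap by 0.2 kcal/mol, sizes without sign; eight of ten gaps move by 0.3 kcal/mol or less; of the 101 pairs whose gap is called at M06-2X/def2-TZVP, the order at ωB97M-V/def2-TZVP is the same in 97, the reverse in none and too close to call in 4; this pair is one of those counted. With a further pair of the class in view, carry the gap over from M06-2X/def2-TZVP to ωB97M-V/def2-TZVP unchanged and allow 0.3 kcal/mol, which covers eight cases of ten; a single barrier is another matter: its median move, 0.4 kcal/mol, is at least twice the gap's, 0.2 kcal/mol; the 0.3 kcal/mol comes from the spread of the gaps' moves and says nothing of the error of either level. This pair's gap moves by 0.2 kcal/mol, within the allowance of 0.3 kcal/mol; and the order stands: the lower barrier is the phenyl member's at M06-2X/def2-TZVP and at ωB97M-V/def2-TZVP.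

How often such an estimate holds was counted on some computed cases of the class; for further cases it may hold less often.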